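`C[C:9]#[N+:6][CH2-:7].CCS[CH:4]=[CH2:8]`

A methyl group sits on C9 of the nitrile ylide `C[C:9]#[N+:6][CH2-:7]`; N6 carries the formal positive charge and a triple bond to C9, and C7 is a methylene carbon with the formal negative charge. An ethylthio group sits on C4 of the alkene `CCS[CH:4]=[CH2:8]`, and C8 is its methylene end. The product `CCS[C@@H:4]1[CH2:7][N:6]=[C:9](C)[CH2:8]1` is a neutral five-membered ring holding one nitrogen atom.

The step drawn here, read from left to right, is a 1,3-dipolar cycloaddition of a nitrile ylide to an alkene.

On the product side, C9-C8 and C7-C4 are new bonds, and C8-C4 drops to a single bond. No bond breaks as drawn. In the ring, N6 has a double bond to C9, which bears the methyl group. C4 is a stereocentre with the ethylthio group and one hydrogen, while C7 and C8 are each methylene carbons bonded to C4.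

A reaction energy is the difference between the separate, relaxed molecules of the two sides; both levels are run on one set of geometries, from B3LYP-D3(BJ)/def2-SVP; all energies are electronic energies in the gas phase. This step's reaction energy reads -71.5 kcal/mol at B3LYP-D3(BJ)/def2-SVP and -78.0 kcal/mol at ωB97M-V/def2-TZVP, a shift of -6.5 kcal/mol. For this class (262 counted steps), the median shift is -6.6 kcal/mol, with eight of ten between -7.9 kcal/mol and -5.8 kcal/mol; among those counted, this step lies inside that span. With a further step of this class in hand, the class's rule gives its reaction energy at ωB97M-V/def2-TZVP as the one at B3LYP-D3(BJ)/def2-SVP less 6.6 kcal/mol, usually to within 1.3 kcal/mol (how far the span above reaches from its median); it is the shift's spread that the margin measures: how near either level comes to the true value is another matter. This step by the rule: -71.5 kcal/mol less 6.6 kcal/mol comes to -78.1 kcal/mol, against -78.0 kcal/mol at ωB97M-V/def2-TZVP, 0.1 kcal/mol away, inside the margin.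

How often such an estimate holds was counted on some computed cases of the class; for further cases it may hold less often.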